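`C[C:5]1=[CH:2][S:8][C@@H:3]1Cl>>C/[C:5]([CH:2]=[S:8])=[CH:3]\Cl`

`CC(C)O[C@@H:3]1[C:5](C)=[CH:2][S:8]1>>CC(C)O/[CH:3]=[C:5](\C)[CH:2]=[S:8]`

Each of the two reactions drawn here, read from left to right, is a four-electron ring opening of a 2H-thiete.

Both reactions start from the same ring and break the same bond. Each reactant is a four-membered ring of S8, C2, C5 and C3, with a double bond between C5 and C2, a methyl group on C5 and one hydrogen on C2. In the chloro member and the isopropoxy member alike, S8-C3 breaks, and no bond forms between separate atoms. In the drawn structures, S8-C2 rises to a double bond, C5-C3 rises to a double bond and C2-C5 drops to a single bond. The one group changed stands on C3: a chlorine atom in the chloro member, an isopropoxy group bound through its oxygen in the isopropoxy member. C3 is itself a reacting atom, an end of the bond that breaks. Each product is an open-chain thioaldehyde, in which C2 is joined to C5, and C5, still bearing the methyl group, is double-bonded to C3, which keeps the changed group.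

The zero of both barriers is the reactant at its lowest located minimum; the level and the medium stay the same throughout: B3LYP-D3(BJ)/def2-SVP, in the gas phase; no lower barrier is named where the two lie within 1.0 kcal/mol; one set of geometries, from B3LYP-D3(BJ)/def2-SVP, serves both kinds of energy, and the harmonic frequencies come from there too; zero-point-corrected means that the zero-point energy of the harmonic vibrations is added to the electronic energy.

In electronic energy, the chloro member has a barrier of 18.2 kcal/mol and the isopropoxy member one of 8.8 kcal/mol, a gap of 9.4 kcal/mol with the isopropoxy member as the lower.

The chloro member comes to a barrier of 17.3 kcal/mol in the zero-point-corrected energy, the isopropoxy member to one of 8.2 kcal/mol; between the two lies a gap of 9.1 kcal/mol, the isopropoxy member being the lower.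

From electronic energy to the zero-point-corrected energy the chloro member's barrier moves by -0.9 kcal/mol and the isopropoxy member's by -0.6 kcal/mol; taken as the isopropoxy member's barrier less the chloro member's, the gap is -9.4 kcal/mol in electronic energy and -9.1 kcal/mol in the zero-point-corrected energy, a move of 0.3 kcal/mol.

Across 54 counted pairs of 45 reactions in this class, a barrier's move has a median size of 0.9 kcal/mol, a gap's move one of 0.1 kcal/mol, and eight of ten gaps move by no more than 0.4 kcal/mol; of the 37 pairs whose gap is called in electronic energy, the order in the zero-point-corrected energy is the same in 37, the reverse in none and too close to call in none; this pair is one of those counted.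

For a further pair of this class, the gap in the zero-point-corrected energy is usually found within 0.4 kcal/mol of the gap in electronic energy; a single barrier is another matter: its median move, 0.9 kcal/mol, is at least twice the gap's, 0.1 kcal/mol; these numbers are on the change of the kind of energy alone, not on how true the harmonic treatment is.

Here the gap moves by 0.3 kcal/mol, which is within the allowance of 0.4 kcal/mol; the order of the two holds, with the isopropoxy member the lower in electronic energy as in the zero-point-corrected energy.

How often such an estimate holds was counted on some computed cases of the class; for further cases it may hold less often.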